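`O=[c:5]1[o:4][cH:6][n:7][nH:3]1`

Let us put the bonds on the whiteboard. Two bonds of the ring have to go: N3-C5 breaks, and C6-O4 breaks. Nothing new forms between atoms that were apart. The starting material is `O=[c:5]1[o:4][cH:6][n:7][nH:3]1`, a ring of five atoms in which C5 carries an oxygen outside the ring, O4 links C5 to C6, C6 is joined to N7, and N7 is joined to N3, which bears a hydrogen and closes the ring back to C5. Cut those two bonds and the ring comes apart into two fragments. One holds C5, O4 and the outside oxygen, drawn as `O=[C:5]=[O:4]`. The other keeps the chain C6, N7, N3, drawn as `[N+:7](=[CH-:6])=[NH:3]`, with a formal negative charge on C6 and a formal positive charge on N7. The reacting atoms at the transition state form a ring of five atoms.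

What do we want to know? Do the two cuts go together, or one after the other? Where on the path does the transition state lie? How high is it?

We need our conventions on the board. For the energies, unless something else is named, an energy here is an electronic energy at B3LYP-D3(BJ)/def2-SVP in the gas phase, and a barrier is counted from the minimum at the reactant end of the path. For the bonds, by bond order is meant the Wiberg bond order in the IAO basis, by charge the IAO charge.

Now we walk the path from the reactant end and keep our eyes on the two ring bonds that flank C5 and O4. The opening view of them is this one: at 3% of the stretch of the path in which the bonds change the electronic energy at B3LYP-D3(BJ)/def2-SVP in the gas phase is 8.0 kcal/mol above the minimum at the reactant end of the path, with N3-C5 at 1.39 Å (bond order 1.10), C6-O4 at 1.50 Å (0.97).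

From here we keep watching the same two distances and the two bond orders side by side, and we ask where the energy reaches its top. In the calculation, the transition state lies at 61% of the stretch of the path in which the bonds change. We look at the molecule right there, again at the bond from N3 to C5 and at the bond from C6 to O4: at 61% of the stretch of the path in which the bonds change the electronic energy at B3LYP-D3(BJ)/def2-SVP in the gas phase is 59.6 kcal/mol above the minimum at the reactant end of the path, with N3-C5 at 1.72 Å (bond order 0.55), C6-O4 at 2.34 Å (0.19).

That leaves the question of sequence, which we put for the whole path and not for one point alone. Which of the two cuts runs in front? We can mark each bond by where its change is at the midpoint. On the oxygen side, C6-O4 reaches half of its change at 37% of the stretch of the path in which the bonds change. On the nitrogen side, N3-C5 reaches half of its change at 59% of that stretch. As for the sequence as computed, along the path N3-C5 lags behind C6-O4.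

Does the path pause anywhere between the two cuts? The profile says that the path has a single stage.

Finally the height. The top of this path stands for a barrier of 59.6 kcal/mol in electronic energy above the minimum at the reactant end of the path at B3LYP-D3(BJ)/def2-SVP in the gas phase. On the same geometries, the second treatment of the energy yields a barrier of 64.4 kcal/mol in electronic energy above the minimum at the reactant end of the path at ωB97M-V/def2-TZVP//B3LYP-D3(BJ)/def2-SVP in the gas phase.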